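`Clc1ccc([N:3]=[N+:4]=[N-:1])cc1.COC[CH:7]=[CH2:8]`

The bonds change within a ring of five atoms: N1, N4 and N3 of the azide, C8 and C7 of the alkene. The azide is `Clc1ccc([N:3]=[N+:4]=[N-:1])cc1`, in which N3 carries the chlorophenyl ring, N4 is the central nitrogen with the formal positive charge, and N1 is the terminal nitrogen with the formal negative charge. The alkene is `COC[CH:7]=[CH2:8]`, in which C7 bears the methoxymethyl group and C8 is the unsubstituted methylene end. The product is `COC[C@@H:7]1[N:1]=[N:4][N:3](c2ccc(Cl)cc2)[CH2:8]1`, a ring of five atoms as drawn, holding three nitrogens and two carbons.

Reading the two sides against each other gives the list of changes. N3-C8 forms, joining the aryl-bearing nitrogen to the methylene carbon. N1-C7 forms, joining the terminal nitrogen to the substituted carbon, which becomes a stereocentre. C8-C7 drops to a single bond, and N3-N4 drops to a single bond as well. N4 keeps a double bond to N1 in the drawing, and the formal charges of the azide are gone in the product.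

Three questions are open. Does the path run through an intermediate, or does it pass from the complex to the ring in a single sweep? Where on the path does the transition state lie? How high is the barrier, and how far have the two new bonds come at the top?

Two conventions are needed for the answers: bond orders are Wiberg bond orders in the IAO basis, and the level is B3LYP-D3(BJ)/def2-SVP in the gas phase and the energies are given in electronic energy, unless something else is named; a barrier is counted from the complex of the two partners. On the question of an intermediate, the path runs in one stage. The place of the top is then a matter of position within that stretch: the transition state comes at 44% of the stretch of the path in which the bonds change, and judged by how far the bond changes have come, the transition state is early.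

At the top, the quantities to look at are the two distances between nitrogen and carbon and the bond orders that go with them. In the computed path, 44% into the stretch of the path in which the bonds change, the electronic energy at B3LYP-D3(BJ)/def2-SVP in the gas phase stands at 17.1 kcal/mol above the complex of the two partners; N3-C8 is 2.18 Å long (bond order 0.31), N1-C7 is 2.15 Å long (0.35). The climb from the complex to this point is a barrier of 17.1 kcal/mol in electronic energy above the complex of the two partners at B3LYP-D3(BJ)/def2-SVP in the gas phase. A single-point energy on the same geometries yields a barrier of 22.1 kcal/mol in electronic energy above the complex of the two partners at ωB97M-V/def2-TZVP//B3LYP-D3(BJ)/def2-SVP in the gas phase.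

Beyond the top, each new bond has a midpoint of its own change. For the bond at the methylene end, N3-C8 reaches half of its change at 59% of the stretch of the path in which the bonds change. For the bond at the substituted carbon, N1-C7 reaches half of its change at 55% of that stretch.

What remains is the product end of the stretch, where the ring atoms stand close to their final places and the energy is read against the same complex. There, 97% into the stretch of the path in which the bonds change, the electronic energy at B3LYP-D3(BJ)/def2-SVP in the gas phase stands at 13.3 kcal/mol below the complex of the two partners; N3-C8 is 1.61 Å long (bond order 0.89), N1-C7 is 1.57 Å long (0.93).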